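Start with the drawing: `F[C:7][F:5].CCC(=O)[C:9]#[C:2]c1ccccc1>>CCC(=O)[C:9]1=[C:2](c2ccccc2)[C@@:7]1(F)[F:5]`. C9 carries a propanoyl group, an ethyl chain on a ketone carbonyl, and C2 carries a phenyl ring. C7 carries two fluorines, one of them labelled F5, and on the left of the arrow those are its only two neighbours.

As drawn, from left to right, this step is an addition of a singlet carbene to an alkyne (a cyclopropene forms).

Left side, molecule by molecule. `F[C]F` is a single carbon with its two fluorines, three atoms in all. `CCC(=O)[C:9]#[C:2]c1ccccc1` is the alkyne partner: its two reacting carbons are joined by a triple bond, and the ketone carbonyl stands directly on C9, with no carbon in between.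

Right side: `CCC(=O)C1=C(c2ccccc2)C1(F)F` is one molecule, and it holds a three-membered ring. Every atom of both reactants stands in this product, so two molecules become one and nothing is lost.

New on the product side are C7-C9 and C7-C2. Two bonds form, and both of them end on C7. No bond is drawn as broken. C9-C2 is drawn triple on the left of the arrow and double on the right.

Neighbour count, for later reference: C7 has two neighbours on the left and four on the right, namely its two fluorines, C9 and C2. C9 has two on the left and three on the right, namely the carbonyl carbon, C2 and C7. C2 also has two on the left and three on the right, namely the phenyl ring carbon, C9 and C7.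

The two levels differ in how the energy is computed, not in the structures: the geometries are those of B3LYP-D3(BJ)/def2-SVP; by reaction energy is meant the difference between the separate, relaxed molecules of the two sides; the energies are electronic, in the gas phase.

The reaction energy of this step is -58.8 kcal/mol at B3LYP-D3(BJ)/def2-SVP, -51.1 kcal/mol at B3LYP-D3(BJ)/def2-TZVP; the shift is +7.7 kcal/mol.

Among the 239 steps counted for this class, the median shift is +8.1 kcal/mol and eight of ten fall between +6.8 kcal/mol and +9.2 kcal/mol; among those counted, this step lies inside that span.

For a further step in this class, its reaction energy at B3LYP-D3(BJ)/def2-SVP plus 8.1 kcal/mol stands for the one at B3LYP-D3(BJ)/def2-TZVP, with a margin of 1.3 kcal/mol (how far that span reaches from its median); it is the shift's spread that the margin measures: how near either level comes to the true value is another matter.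

For this step the rule yields -58.8 kcal/mol plus 8.1 kcal/mol, that is -50.7 kcal/mol; the calculation at B3LYP-D3(BJ)/def2-TZVP has -51.1 kcal/mol; the two values lie 0.4 kcal/mol apart, inside the margin.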